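In `CCC1=[C:2](C(=O)OC)[C@H:9]2[N:4]=[N:10][C@:8]1(C)[N:3]=[N:5]2>>CCc1[c:8](C)[n:10][n:4][cH:9][c:2]1C(=O)OC.[N:5]#[N:3]`, what becomes of C8-N3 and N5-C9, and which bonds are new on the product side?

As drawn, from left to right, this step is a retro-Diels-Alder loss of dinitrogen from the bicyclic adduct of an azine and an alkyne.

C8-N3 and N5-C9 are the two bonds that break, and they are the two links that tie the N3-N5 bridge to the rest of the bicyclic molecule. No pair of atoms that stands apart in the reactant is joined in the products: what is new on the product side lies in the bonds between atoms already bonded.

The reactant `CCC1=[C:2](C(=O)OC)[C@H:9]2[N:4]=[N:10][C@:8]1(C)[N:3]=[N:5]2` has two bridgeheads, C8 and C9, linked by three bridges of two atoms each: N3-N5, N4-N10, and C2 with its ring neighbour. C8 carries a methyl group and C9 a hydrogen; C2 carries the methyl ester group, and its ring neighbour carries the ethyl group.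

On the product side stand two molecules. One is dinitrogen, `[N:5]#[N:3]`, made of N3 and N5. N3-N5 rises to a triple bond there. The other is the pyridazine `CCc1[c:2](C(=O)OC)[cH:9][n:4][n:10][c:8]1C`, a six-membered ring of C2, C9, N4, N10, C8 and the carbon with the ethyl group. Within that ring, C8-N10, C9-N4 and C9-C2, each drawn as a single bond in the reactant, gain double-bond character. N4-N10, drawn as a double bond in the reactant, is drawn as a ring bond of the pyridazine.

Throughout this class one molecule becomes two; a single level serves throughout, B3LYP-D3(BJ)/def2-SVP in the gas phase, for geometries and harmonic frequencies too; the two reaction energies told here are taken between the separate, relaxed molecules of the two sides, as the product side's energy less the reactant side's. The electronic reaction energy of this step, -55.0 kcal/mol, becomes -57.3 kcal/mol with zero-point energy: the correction amounts to -2.3 kcal/mol. Every vibration keeps some energy even at absolute zero, its zero-point energy, and the correction is the change of that energy; where one molecule splits, some of its vibrations turn into translation and rotation of the two parts, which takes from the product side's zero-point energy. Whatever the class, over 8,900 computed steps in which one molecule becomes two, the largest with 27 non-hydrogen atoms, the median correction is -3.7 kcal/mol, four in five from -5.0 kcal/mol to -2.4 kcal/mol; so the rule by the count of molecules reads, for a step of no known class: its electronic reaction energy less 3.7 kcal/mol, with 1.3 kcal/mol as the margin. For the 54 steps counted in this class alone the correction has a median of -2.4 kcal/mol and spans -2.5 kcal/mol to -2.2 kcal/mol in four cases of five; this step lies inside that range. On a further step of the class the estimate of the reaction energy with zero-point energy is its electronic reaction energy less 2.4 kcal/mol, with a margin of 0.2 kcal/mol, and at least four in five of the counted corrections lie that near the median; it is the correction's spread that the margin measures: how accurate the reaction energy is at this level is another matter. Here the rule by the count of molecules yields -58.7 kcal/mol and the calculation -57.3 kcal/mol: a gap of 1.4 kcal/mol, outside that rule's margin of 1.3 kcal/mol. Worked with the class's median, -55.0 kcal/mol less 2.4 kcal/mol comes to -57.4 kcal/mol, which lies 0.1 kcal/mol from the computed -57.3 kcal/mol, inside the class's margin of 0.2 kcal/mol; of the two the class's rule lands nearer.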